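`C[CH:2](O)/[CH:7]=[N:4]\[CH2:8]N`

On C2 of the reactant sit a methyl group, a hydroxyl group and one hydrogen, and C2 is joined to the imine carbon C7; beyond the imine nitrogen N4 stands C8, which carries an amino group and two hydrogens, one of them H8, in the reaction drawn as `C[CH:2](O)/[CH:7]=[N:4]\[CH2:8]N>>C[CH2:2]O.N[CH:8]=[N+:4]=[CH-:7]`. The steps of one class all share one pattern of changing bonds between the same elements; in this step a carbon-hydrogen bond forms, a carbon-carbon bond breaks, a carbon-hydrogen bond breaks and a carbon-nitrogen single bond becomes a double bond; the members are steps that start from one molecule, taken from two public data sets and computed anew. For the class it counts which bonds change and which of them share an atom, nothing else in the molecule; no member has more than 10 non-hydrogen atoms. The reactant is an open-chain imine with no formal charge, and C7 bears one hydrogen besides its bonds to C2 and N4. C2 and C8 are linked through C7 and N4, a path of three bonds between the carbon that receives H8 and the carbon that gives it up. In the same step, C2-C7 breaks, which divides the one molecule into two; C8-H8 breaks and C2-H8 forms; and C8-N4 rises to a double bond. One product is ethanol, where C2 now bears the former H8 in place of C7. In the other product, N4 stands doubly bonded to both carbons and bears a formal positive charge, C7 bears one hydrogen and a formal negative charge, and C8 bears one hydrogen and the amino group. Both barriers count from the minimum at the reactant end of the path, at B3LYP-D3(BJ)/def2-SVP in the gas phase, with geometries and harmonic frequencies of that level; in this class one molecule passes through the saddle point. A barrier with zero-point energy is the electronic barrier plus the change in the energy that vibrations retain at absolute zero. This step's barrier: 81.4 kcal/mol in electronic energy, 76.7 kcal/mol with zero-point energy; the correction is -4.7 kcal/mol. Counted over 69 of the class's steps, the correction has a median of -5.8 kcal/mol; the middle four fifths reach from -6.5 kcal/mol to -4.4 kcal/mol; the step told here lies inside that range. The rule to carry over: electronic barrier less 5.8 kcal/mol gives the barrier with zero-point energy, within 1.4 kcal/mol for at least four in five counted steps. What the median correction gives here, 75.6 kcal/mol, misses the computed 76.7 kcal/mol by 1.1 kcal/mol: inside the margin. On the same geometries the more reliable ωB97M-V/def2-TZVP gives this step an electronic barrier of 90.9 kcal/mol.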